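When people quote "the barrier" of this step, which number do they mean?

That is a good thing to ask, and the molecule itself is the best place to begin. The step as drawn is `COC(OC)[C@H:5]([CH:2]=[CH2:4])[O:9][C:7](C)=[NH:1]>>COC(OC)/[CH:5]=[CH:2]/[CH2:4][NH:1][C:7](C)=[O:9]`. Start on the left. C5 carries three groups that matter: O9, a vinyl group through C2, and a carbon with two methoxy groups. O9 leads on to C7, which bears a methyl group and a double bond to N1, and N1 carries a hydrogen. The vinyl group ends in the methylene carbon C4.

Now compare the two sides. N1-C4 forms and O9-C5 breaks. C7-O9 rises to a double bond, and N1-C7 drops to a single bond. At the other end of the chain, C5-C2 rises to a double bond, and C2-C4 drops to a single bond.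

The step drawn here, read from left to right, is a [3,3]-sigmatropic rearrangement of an allylic imidate to an amide (the Overman type).

In the calculation, the reacting atoms at the saddle point form a ring of six atoms, in the chair shape. That one structure is what every barrier here refers to.

A barrier, though, is a difference between two energies, and this raises some questions. How high is the saddle point? From which structure is the height counted? What happens to the number when the energies come from another level of theory?

We need a convention before any number: energies are given in electronic energy at ωB97M-V/def2-TZVP//B3LYP-D3(BJ)/def2-SVP in the gas phase and a barrier is counted from the reactant at its lowest located minimum, unless something else is named. On that convention, the step has a 41.2 kcal/mol barrier above the reactant at its lowest located minimum, in electronic energy at ωB97M-V/def2-TZVP//B3LYP-D3(BJ)/def2-SVP in the gas phase.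

Take the starting point next. The drawing holds one molecule on each side, with two partners nowhere in it. The path does have a minimum of its own at its reactant end, and the count from that point comes to a 41.2 kcal/mol barrier above the minimum at the reactant end of the path, in electronic energy at ωB97M-V/def2-TZVP//B3LYP-D3(BJ)/def2-SVP in the gas phase.

Now for the level of theory. Keeping the structures of the saddle point and of the minima on both sides as B3LYP-D3(BJ)/def2-SVP gave them, the barrier in electronic energy above the reactant at its lowest located minimum in the gas phase is 36.2 kcal/mol at B3LYP-D3(BJ)/def2-SVP, 43.0 kcal/mol at M06-2X/6-31G(d), 39.0 kcal/mol at PBE0-D3(BJ)/def2-SVP, 42.6 kcal/mol at ωB97X-D/def2-SVP and 41.2 kcal/mol at ωB97M-V/def2-TZVP.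

Each of these can also be read as a shift against the level that supplied the geometries. Going from B3LYP-D3(BJ)/def2-SVP to M06-2X/6-31G(d)//B3LYP-D3(BJ)/def2-SVP, in electronic energy in the gas phase, raises the barrier, counted from the reactant at its lowest located minimum, by 6.8 kcal/mol. Likewise, going from B3LYP-D3(BJ)/def2-SVP to PBE0-D3(BJ)/def2-SVP//B3LYP-D3(BJ)/def2-SVP, in electronic energy in the gas phase, raises the barrier, counted from the reactant at its lowest located minimum, by 2.8 kcal/mol. In the same way, going from B3LYP-D3(BJ)/def2-SVP to ωB97X-D/def2-SVP//B3LYP-D3(BJ)/def2-SVP, in electronic energy in the gas phase, raises the barrier, counted from the reactant at its lowest located minimum, by 6.4 kcal/mol.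

Where does the step lead? It leads to the amide on the right of the drawing. The path has a reaction energy of -18.7 kcal/mol between the minima at the two ends of the path, in electronic energy at B3LYP-D3(BJ)/def2-SVP in the gas phase. It also has a reaction energy of -16.0 kcal/mol between the minima at the two ends of the path, in electronic energy at ωB97M-V/def2-TZVP//B3LYP-D3(BJ)/def2-SVP in the gas phase.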